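Bonds to make and break, read off `CC[S@@:8]([CH2:5][CH3:4])=[N:9]C(=O)C(F)F>>[CH2:4]=[CH2:5].CC[S:8][NH:9]C(=O)C(F)F`: H4-N9 forms, H4-C4 breaks, C5-S8 breaks. The step drawn here, read from left to right, is a syn elimination of a sulfilimine over five centres, the nitrogen taking the beta hydrogen, giving an alkene and a sulfenamide. The sulfilimine `CC[S:8]([CH2:5][CH3:4])=[N:9]C(=O)C(F)F` is the whole left side, one molecule drawn with no formal charges. S8 has three partners: two ethyl groups and N9, which is drawn with a double bond to sulfur. The ethyl group that reacts is attached through C5, a methylene carbon, and ends in C4, a methyl carbon; H4 is one of the three hydrogens on C4. N9 has one further partner, the carbonyl carbon of a difluoroacetyl group, whose other carbon holds two fluorines and a hydrogen. The five centres are H4, C4, C5, S8 and N9. The right side has two molecules. C4-C5 rises to a double bond in ethene, `[CH2:4]=[CH2:5]`, with two hydrogens on each carbon. In the sulfenamide `CC[S:8][NH:9]C(=O)C(F)F`, S8 has two partners, an ethyl group and N9, and the sulfur-nitrogen link is drawn single; N9 bears the former H4 and the difluoroacetyl group. The zero of every barrier is the reactant at its lowest located minimum; all barriers rest on electronic energies from B3LYP-D3(BJ)/def2-SVP; a solvent model enters by single points alone, on the geometries optimised in the gas phase. The barrier of this step is 23.1 kcal/mol in the gas phase, 27.2 kcal/mol in a conductor-like polarizable continuum model of acetonitrile; the shift with the change of medium is +4.1 kcal/mol. Looking at all 75 counted steps of this class, the median shift of the barrier is +3.2 kcal/mol; eight of ten lie between +1.2 kcal/mol and +4.6 kcal/mol; this step is one of the counted; it lies within that span. If a further step of this class is in question, its barrier in the gas phase plus 3.2 kcal/mol stands for the one in the conductor-like model of acetonitrile; the margin that goes with the estimate is 2.0 kcal/mol, the farthest that the span runs from its median; what the margin covers is the shift's spread among the counted steps, not a model's error; at 2.0 kcal/mol the margin is over half of the median's 3.2 kcal/mol: the rule says which way the barrier shifts rather than how far. Taking this step as the case, 23.1 kcal/mol plus 3.2 kcal/mol is 26.3 kcal/mol; in the conductor-like model of acetonitrile the calculation finds 27.2 kcal/mol, so that 0.9 kcal/mol lies between the two, inside the margin; the barrier in the gas phase, left as it is, lies 4.1 kcal/mol from the value computed in the conductor-like model of acetonitrile. This step's gas-phase barrier is better taken from ωB97M-V/def2-TZVP, which on the same geometries gives 35.2 kcal/mol.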